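Let us put both molecules on the board and read them as drawn. The three-atom partner is `[CH:6]#[N+:5][O-:2]`: C6 carries one hydrogen and a triple bond to N5, N5 carries the formal positive charge, and O2 at the other end carries the formal negative charge. The alkene is `CC(C)(C)/[CH:4]=[CH:8]/[N+](=O)[O-]`: C4 bears the tert-butyl group, C8 bears the nitro group, and the two substituents stand trans across the double bond. The product is `CC(C)(C)[C@@H:4]1[CH:6]=[N:5][O:2][C@H:8]1[N+](=O)[O-]`, a ring of five atoms as drawn, in which C4 still holds the tert-butyl group and C8 still holds the nitro group.

Comparing the two sides of the arrow tells us what must happen. C6-C4 forms and O2-C8 forms, and these two new bonds join the ends of the three-atom partner to the two alkene carbons. C4-C8 drops to a single bond. The triple bond between C6 and N5 is drawn as a double bond in the product. The carbon end of the dipole goes to the carbon with the tert-butyl group, and the oxygen end goes to the carbon with the nitro group. At the saddle point the reacting atoms form a ring of five atoms.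

What is open, then? How high is the barrier? Where on the path does the transition state lie? And do the two new bonds change together or one after the other?

We need two conventions written in the corner of the board. On the energies, what follows is electronic energy at B3LYP-D3(BJ)/def2-SVP in the gas phase wherever nothing else is named, with each barrier counted from the complex of the two partners. On the bonds, by bond order is meant the Wiberg bond order in the IAO basis.

Now we walk the path from the reactant end. We begin near the start of the stretch and look at the two gaps that have to close, the one from carbon to carbon and the one from oxygen to carbon: at 4% of the stretch of the path in which the bonds change the electronic energy at B3LYP-D3(BJ)/def2-SVP in the gas phase is 12.7 kcal/mol above the complex of the two partners, with C6-C4 at 2.54 Å (bond order 0.07), O2-C8 at 2.58 Å (0.05).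

Next we ask for the top of the profile. For the location, the transition state lies at 32% of the stretch of the path in which the bonds change. The height at that summit is a barrier in electronic energy above the complex of the two partners at B3LYP-D3(BJ)/def2-SVP in the gas phase that comes to 18.8 kcal/mol. On the same geometries, a second functional yields a barrier in electronic energy above the complex of the two partners at ωB97M-V/def2-TZVP//B3LYP-D3(BJ)/def2-SVP in the gas phase that comes to 20.5 kcal/mol.

Beyond the summit we keep our eyes on the same two distances and on their bond orders, and we choose a point on the product side of the path. In the calculation, at 74% of the stretch of the path in which the bonds change the electronic energy at B3LYP-D3(BJ)/def2-SVP in the gas phase is 5.4 kcal/mol below the complex of the two partners, with C6-C4 at 1.59 Å (bond order 0.91), O2-C8 at 1.92 Å (0.65).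

That leaves the question of sequence for the two new bonds. Do they keep pace with each other over the stretch? The calculation settles it this way: along the path C6-C4 changes before O2-C8.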